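`C[Si](C)(C)O[CH2:8][CH2:3][O:5][C:4](C)=[O:6]`

C8 carries the trimethylsilyloxy group and the hydrogen H8. Its neighbour C3 carries the ester oxygen O5, and O5 is joined to the acetyl carbon C4, which bears the carbonyl oxygen O6. The step as drawn is `C[Si](C)(C)O[CH2:8][CH2:3][O:5][C:4](C)=[O:6]>>C[C:4]([OH:6])=[O:5].C[Si](C)(C)O[CH:8]=[CH2:3]`. The step drawn here, read from left to right, is an ester pyrolysis (syn elimination of an acid from a carboxylic or carbonic ester).

Which bonds change? H8-O6 forms, C8-H8 and C3-O5 break, and the reacting atoms form a ring of six atoms at the transition state. C8-C3 rises to a double bond, O5-C4 rises to a double bond and C4-O6 drops to a single bond.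

How high should the barrier be, judging from the structures? The forecaster reasoned that the oxygen on C8 would make H8 somewhat more hydridic. Its lone pair should stabilize the developing double bond. The silyl group should reduce this donation, and the assistance should be moderate. The forecaster concluded that the barrier would lie somewhat below that of a plain ethyl acetate elimination.

And the energy of the whole step? The forecaster expected an endothermic step in electronic energy. Conjugation in the silyl enol ether should make that cost somewhat smaller than for a simple alkyl acetate.

How high is the saddle point in the calculation? From here on, energies are given in electronic energy at ωB97M-V/def2-TZVP//B3LYP-D3(BJ)/def2-SVP in the gas phase, unless something else is named, and a barrier is counted from the reactant at its lowest located minimum. The calculation finds a barrier of 56.1 kcal/mol in electronic energy above the reactant at its lowest located minimum at ωB97M-V/def2-TZVP//B3LYP-D3(BJ)/def2-SVP in the gas phase. The blind forecast of 44.0 kcal/mol for the barrier in electronic energy above the reactant at its lowest located minimum at ωB97M-V/def2-TZVP//B3LYP-D3(BJ)/def2-SVP in the gas phase lies 12.1 kcal/mol under the calculated value.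

What happens to that figure when the vibrations enter? With zero-point energy the step faces a barrier of 51.4 kcal/mol in electronic energy with zero-point energy above the reactant at its lowest located minimum at ωB97M-V/def2-TZVP//B3LYP-D3(BJ)/def2-SVP in the gas phase. In enthalpy the step faces a barrier of 51.2 kcal/mol in enthalpy above the reactant at its lowest located minimum at ωB97M-V/def2-TZVP//B3LYP-D3(BJ)/def2-SVP in the gas phase. Free energy brings a barrier of 52.1 kcal/mol in free energy (harmonic, 1 atm) above the reactant at its lowest located minimum at ωB97M-V/def2-TZVP//B3LYP-D3(BJ)/def2-SVP in the gas phase.

The treatment of low modes after Grimme places each vibration's entropy between that of a harmonic oscillator and that of a free rotor, the closer to the rotor the softer the vibration, while zero-point energy and enthalpy stay harmonic. That treatment brings a barrier of 51.7 kcal/mol in free energy (low modes after Grimme, 1 atm) above the reactant at its lowest located minimum at ωB97M-V/def2-TZVP//B3LYP-D3(BJ)/def2-SVP in the gas phase.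

The standard state comes next. With it changed, the harmonic treatment brings a barrier of 52.1 kcal/mol in free energy (harmonic, 1 M) above the reactant at its lowest located minimum at ωB97M-V/def2-TZVP//B3LYP-D3(BJ)/def2-SVP in the gas phase. The treatment of low modes brings a barrier of 51.7 kcal/mol in free energy (low modes after Grimme, 1 M) above the reactant at its lowest located minimum at ωB97M-V/def2-TZVP//B3LYP-D3(BJ)/def2-SVP in the gas phase.

From where is the barrier counted? A second zero lies on the path itself, where the calculation places a barrier of 55.0 kcal/mol in electronic energy above the minimum at the reactant end of the path at ωB97M-V/def2-TZVP//B3LYP-D3(BJ)/def2-SVP in the gas phase.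

Where does the step lead? The path has a reaction energy in electronic energy between the minima at the two ends of the path at B3LYP-D3(BJ)/def2-SVP in the gas phase that comes to 4.8 kcal/mol. The calculation also holds a reaction energy in electronic energy between the minima at the two ends of the path at ωB97M-V/def2-TZVP//B3LYP-D3(BJ)/def2-SVP in the gas phase that comes to 6.0 kcal/mol. The step then shows a reaction energy in electronic energy between the separate, relaxed molecules of the two sides at ωB97M-V/def2-TZVP//B3LYP-D3(BJ)/def2-SVP in the gas phase that comes to 13.5 kcal/mol. The blind forecast of 11.0 kcal/mol for the reaction energy in electronic energy between the separate, relaxed molecules of the two sides at ωB97M-V/def2-TZVP//B3LYP-D3(BJ)/def2-SVP in the gas phase lies 2.5 kcal/mol under the calculated value.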